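`C[C@H:9]1[CH:6]=[C:5](c2ncco2)[CH2:3][C:7](=O)[O:1]1`

I read the groups first. C9 carries a methyl group and is bonded to the ring oxygen O1. C6, next to C9, carries one hydrogen and a double bond to C5. C5 carries the oxazole ring, joined through the ring carbon between nitrogen and oxygen. C3 is a methylene group between C5 and C7. C7 is the carbonyl carbon, bonded to O1. The lactone ring has six atoms.

I write the step down now: `C[C@H:9]1[CH:6]=[C:5](c2ncco2)[CH2:3][C:7](=O)[O:1]1>>C/[CH:9]=[CH:6]/[C:5](c1ncco1)=[CH2:3].O=[C:7]=[O:1]`. As drawn, from left to right, this step is a retro-hetero-Diels-Alder loss of carbon dioxide from a 3,6-dihydro-2-pyranone to a diene.

What has to change? Two bonds break, C3-C7 and C9-O1. C3-C5 rises to a double bond. C6-C9 rises to a double bond. C5-C6 drops to a single bond. O1-C7 rises to a double bond. So C7 leaves with both its oxygens as carbon dioxide, and the chain from C9 to C3 stays behind as the diene, with the oxazole ring still on C5. That is my map of the atoms.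

Now I set down what a forecaster made of these structures before any number existed. The forecaster reasoned that all these changes belong to one cyclic reorganisation of the electrons. It expected a single transition state and a path in one stage, with no intermediate.

The forecaster argued that the two breaking bonds would not change in step. One would expect the carbon-oxygen bond to be the weaker and more polar of the two. The forecaster reasoned that the methyl group on C9 would stabilise positive character there. It reasoned that O1 would hold negative character as a carboxylate-like fragment began to form. One would expect the carbon-carbon bond to be the stronger. C3-C7 should go only once the new double bond between C3 and C5 began to build up. So C9-O1 should lengthen first and C3-C7 should follow, on a path that would still pass one transition state.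

The forecaster assumed the step would be roughly thermoneutral to mildly exothermic in electronic energy. It concluded that the transition state would sit near the middle of the path.

The forecaster argued that a strong carbon-carbon bond and a carbon-oxygen bond would both have to break. It expected only partial compensation from the new double bonds at the transition state. It thought the oxazole group would lower the barrier somewhat.

Now I walk the path from the reactant end. What follows is electronic energy at B3LYP-D3(BJ)/def2-SVP in the gas phase wherever nothing else is named, with each barrier counted from the minimum at the reactant end of the path. The bond orders are of Wiberg's kind, in the IAO basis.

I watch the two breaking bonds, C3-C7 and C9-O1, on the climb. At 26% of the stretch of the path in which the bonds change the electronic energy at B3LYP-D3(BJ)/def2-SVP in the gas phase is 26.7 kcal/mol above the minimum at the reactant end of the path, with C3-C7 at 1.56 Å (bond order 0.89), C9-O1 at 1.91 Å (0.60).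

Where does the top of the climb lie? The transition state lies at 53% of the stretch of the path in which the bonds change. And what stands between those same atoms at the top? At 53% of the stretch of the path in which the bonds change the electronic energy at B3LYP-D3(BJ)/def2-SVP in the gas phase is 33.8 kcal/mol above the minimum at the reactant end of the path, with C3-C7 at 1.72 Å (bond order 0.67), C9-O1 at 2.24 Å (0.24). At the transition state, C3-C7 is less advanced than C9-O1. For the position of the top, the blind forecast that the transition state would be central holds: judged by how far the bond changes have come, the transition state is central.

How high is it? The calculation gives a barrier in electronic energy above the minimum at the reactant end of the path at B3LYP-D3(BJ)/def2-SVP in the gas phase that comes to 33.8 kcal/mol. Beside it stands a barrier in electronic energy above the minimum at the reactant end of the path at ωB97M-V/def2-TZVP//B3LYP-D3(BJ)/def2-SVP in the gas phase that comes to 40.6 kcal/mol. The blind forecast of 40.0 kcal/mol for the barrier in electronic energy above the minimum at the reactant end of the path at B3LYP-D3(BJ)/def2-SVP in the gas phase was 6.2 kcal/mol too high.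

Next I take the sequence of the two breaks. C9-O1 reaches half of its change at 38% of the stretch of the path in which the bonds change, and C3-C7 reaches half of its change at 65% of that stretch. The blind forecast that C9-O1 would change before C3-C7 along the path holds: along the path C9-O1 changes before C3-C7. On the shape of the path, the forecast that the path would run in one stage holds: along the path the bonds change in one stage.

Past the top I hold to the same two bonds. What is left of them? At 97% of the stretch of the path in which the bonds change the electronic energy at B3LYP-D3(BJ)/def2-SVP in the gas phase is 17.4 kcal/mol above the minimum at the reactant end of the path, with C3-C7 at 2.34 Å (bond order 0.10), C9-O1 at 2.51 Å (0.02). The point at 97% of that stretch is not the path's end: its energy stands 16.8 kcal/mol above the minimum at the product end of the path. The step as a whole has a reaction energy in electronic energy between the minima at the two ends of the path at B3LYP-D3(BJ)/def2-SVP in the gas phase that comes to 0.6 kcal/mol.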